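`[H]/[N:5]=[CH:7]/C1[CH:6]([OH:9])[CH:1]1C`

C7-C1 and N5-H9 have to form, and C1-C6 and O9-H9 have to break, as you read off this reaction: `[H]/[N:5]=[CH:7]/C1[CH:6]([OH:9])[CH:1]1C>>C[CH:1]1C([CH:6]=[O:9])[CH:7]1[NH2:5]`. The bonds that change in this step: a carbon-carbon bond forms, a hydrogen-nitrogen bond forms, a carbon-carbon bond breaks, a hydrogen-oxygen bond breaks, a carbon-oxygen single bond becomes a double bond and a carbon-nitrogen double bond becomes a single bond; the members of its class, steps that start from one molecule, drawn from a public data set and recomputed here, share this pattern. The class takes in which changing bonds share an atom and leaves out all else in a structure; in size the members go up to 10 non-hydrogen atoms. What is the starting molecule? It is a cyclopropane with all three ring carbons substituted. C1 bears a methyl group and one hydrogen. C6 bears a hydroxyl group, O9-H9, and one hydrogen. The third ring carbon, bonded to both, carries the imine carbon C7, which has one hydrogen and a double bond to N5, and N5 has a hydrogen of its own. Which atoms become new neighbours? C7 and C1 do, both bonded to that third ring carbon in the drawing, and so do N5 and H9. At the saddle point the reacting atoms C7, N5, H9, O9, C6 and C1 form a ring of six atoms. And the product? C7-C1 closes a new cyclopropane ring of C1, C7 and the third ring carbon. C6-O9 rises to a double bond, and C6 is now a formyl carbon outside the ring. C7-N5 drops to a single bond, and C7 bears an amino group, N5 with the former H9 and its own hydrogen. The two barriers told here count from the minimum at the reactant end of the path; in this class one molecule passes through the saddle point; all at B3LYP-D3(BJ)/def2-SVP in the gas phase, the geometries and harmonic frequencies too. A barrier with zero-point energy is the electronic barrier plus the change in the energy that vibrations retain at absolute zero. This step's barrier is 39.5 kcal/mol in electronic energy and 36.4 kcal/mol with zero-point energy: a correction of -3.1 kcal/mol. In the 30 steps counted for this class the median correction is -3.0 kcal/mol, four in five from -4.1 kcal/mol to -2.1 kcal/mol; this step's correction lies inside that range. The rule to carry over: electronic barrier less 3.0 kcal/mol gives the barrier with zero-point energy, within 1.1 kcal/mol for at least four in five counted steps. Here: 39.5 kcal/mol less 3.0 kcal/mol leaves 36.5 kcal/mol, against 36.4 kcal/mol computed: 0.1 kcal/mol apart, inside the margin.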